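Can you take me through `C/[N:3]=[C:1](\c1ccc(Cl)cc1)[O:5][c:7]1ccccc1>>C[N:3]([C:1](c1ccc(Cl)cc1)=[O:5])[c:7]1ccccc1`: which bonds change, and how far does its barrier depend on the kind of calculation?

As drawn, from left to right, this step is a Chapman rearrangement.

Two connections are at stake: C7-N3 is the new bond that has to be made, and C7-O5 is the bond that has to be broken. C7 is a ring carbon of the unsubstituted phenyl group, and it is the one atom common to these two bonds, with O5 as its partner on the left of the arrow and N3 on the right.

Now look at what surrounds them. The starting molecule is an aryl imidate. Its central carbon, C1, carries a benzene ring with a chlorine atom in the para position, O5 by a single bond and N3 by a double bond. O5 links C1 to the phenyl group through C7. N3 carries a methyl group besides its double bond to C1. None of the four reacting atoms bears a hydrogen, so no proton changes place in this step.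

The other two bonds that change lie along the chain of O5, C1 and N3: O5-C1 rises to a double bond, and C1-N3 drops to a single bond.

The product is a tertiary amide, an isomer of the starting molecule. New in it are the C7-N3 bond and the carbonyl group at C1; N3 now bears three carbons, those of the methyl group, C1 and C7, and O5 bears C1 alone.

Geometries from B3LYP-D3(BJ)/def2-SVP; on them electronic energies in the gas phase, barriers from the reactant at its lowest located minimum.

Between B3LYP-D3(BJ)/def2-SVP and B3LYP-D3(BJ)/def2-TZVP this step's barrier moves by +0.1 kcal/mol: from 39.6 kcal/mol to 39.7 kcal/mol.

In its class, 117 steps computed alike, the same change comes to -0.5 kcal/mol in the median and to between -1.8 kcal/mol and +0.1 kcal/mol in eight of ten: this step lies at the upper edge of that span.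

Between B3LYP-D3(BJ)/def2-SVP and B3LYP-D3(BJ)/def2-TZVP the class's median move is small, -0.5 kcal/mol: on a next step of this class computed alike it is the allowance that counts: 1.3 kcal/mol around the barrier at B3LYP-D3(BJ)/def2-SVP with the median added, as in eight of ten or more of these steps.

On this step itself 39.6 kcal/mol with the median added gives 39.1 kcal/mol, 0.6 kcal/mol from the 39.7 kcal/mol at B3LYP-D3(BJ)/def2-TZVP: within that allowance; with nothing added the two barriers lie 0.1 kcal/mol apart; this step is one of the 117 steps counted.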